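Note to self, reading the drawing: in the ring of `C[c:6]1nc[cH:4][n:1][n:7]1` a methyl group sits on C6, whose ring neighbours are N7 and an unlabelled nitrogen, and C4 carries one hydrogen, with N1 and an unlabelled ring carbon next to it. The partner `CCO[C:5]#[CH:9]` has an ethoxy group on C5 and one hydrogen on C9, the two carbons of its triple bond. The whole step as drawn: `C[c:6]1nc[cH:4][n:1][n:7]1.CCO[C:5]#[CH:9]>>CCO[c:5]1[c:6](C)nc[cH:4][cH:9]1.[N:1]#[N:7]`.

The step drawn here, read from left to right, is a Diels-Alder reaction of a triazine or pyridazine with an alkyne in which dinitrogen leaves in the same kinetic step. From the saddle point the path followed at this level leads down to the aromatic ring and dinitrogen and passes the bicyclic adduct's geometry without stopping at a minimum.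

Now the bonds. The triazine ring has six atoms, three of them nitrogen, and N1 and N7 are neighbours. C6 and C4 stand opposite each other in that ring, and these are the carbons the alkyne attaches to: C6-C5 forms and C4-C9 forms. On the other side of the ring, C6-N7 breaks and N1-C4 breaks. N1 and N7 stay bonded to each other and leave as `N#N`, with a triple bond between them. The triple bond C5-C9 ends as a ring bond. New in `CCO[c:5]1[cH:9][cH:4]cn[c:6]1C` is a six-membered ring with one nitrogen, closed by C6-C5 and C4-C9; C5 now bears the ethoxy group, C6 the methyl group, and C4 and C9 one hydrogen each.

The two barriers told here count from the separated molecules; in this class two molecules meet at the saddle point; all at B3LYP-D3(BJ)/def2-SVP in the gas phase, the geometries and harmonic frequencies too. At absolute zero the vibrations still hold energy, the zero-point energy; its change up to the saddle point corrects the electronic barrier. In electronic energy the barrier is 19.5 kcal/mol, with zero-point energy 20.4 kcal/mol: this step's correction comes to +0.9 kcal/mol. Among 296 steps of this class the correction runs from +0.5 kcal/mol to +1.1 kcal/mol in four cases of five, with +0.8 kcal/mol as its median; the step told here lies inside that range. Add 0.8 kcal/mol to a further step's electronic barrier to estimate its barrier with zero-point energy; of the class's counted steps at least four in five lay within the margin, 0.3 kcal/mol. Tried on this step: 19.5 kcal/mol and 0.8 kcal/mol add up to 20.3 kcal/mol; the calculation gives 20.4 kcal/mol: 0.1 kcal/mol off, inside the margin.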